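`CC(=O)[CH:2]=[N+:5]=[N-:8].COC(=O)[C:7]#[C:6]C(F)(F)F`

What happens between the atoms of this diazo compound and this alkyne, and how high is the barrier?

Let us take it from the ring of reacting atoms at the saddle point, which has five atoms: C2, N5 and N8 from one molecule, C6 and C7 from the other. The reaction as drawn is `CC(=O)[CH:2]=[N+:5]=[N-:8].COC(=O)[C:7]#[C:6]C(F)(F)F>>COC(=O)[C:7]1=[C:6](C(F)(F)F)[N:8]=[N:5][C@H:2]1C(C)=O`.

As drawn, from left to right, this step is a 1,3-dipolar cycloaddition of a diazo compound to an alkyne.

Look at the left-hand molecule. C2 carries one hydrogen and an acetyl group, whose carbonyl carbon is bonded directly to C2. C2 is doubly bonded to N5, and N5 is doubly bonded to N8. Formal charges stand on the two nitrogens, plus on N5 and minus on N8, and the molecule as a whole is neutral. N8 is the end of the chain and bears nothing else.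

The right-hand molecule is built around the triple bond C7-C6. C7 carries a methyl ester group, attached through its carbonyl carbon, and C6 carries a trifluoromethyl group. Neither alkyne carbon bears a hydrogen.

Now pair the ends by their labels. Two bonds form: C2-C7 and N8-C6. Each is a new single bond. In the same step C2-N5 drops to a single bond and C7-C6 drops to a double bond. N5-N8 is drawn as a double bond on both sides of the arrow. No bond breaks as drawn, and every atom of the two molecules stands in the single product.

What is new in the product is a five-membered ring, closed by those two new bonds, and the two formal charges are gone. C2 is now a saturated stereocentre with four different neighbours: its hydrogen, the acetyl group, N5 and C7. The product is drawn with one defined configuration there.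

Both barriers count from the separated molecules, at B3LYP-D3(BJ)/def2-SVP, with geometries and harmonic frequencies of that level, as ideal gases at 298.15 K and 1 atm each; in this class two molecules meet at the saddle point.

The Gibbs free energy of activation is the electronic barrier plus the changes in zero-point energy and thermal enthalpy, plus the entropy term, which is minus the temperature times the change in entropy.

This reaction's barrier: 6.8 kcal/mol in electronic energy, 21.4 kcal/mol in free energy; the correction is +14.6 kcal/mol.

The entropy term alone comes to +14.1 kcal/mol: at the saddle point two molecules move as one unit, and free motion has turned into vibration.

227 reactions counted for the class: a median correction of +12.8 kcal/mol, four in five between +11.6 kcal/mol and +14.4 kcal/mol; here it lies over that range.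

For a further reaction of the class: its electronic barrier plus 12.8 kcal/mol, margin 1.6 kcal/mol: enough in at least four of five counted reactions.

For this reaction the sum is 19.6 kcal/mol, the computed barrier 21.4 kcal/mol: a gap of 1.8 kcal/mol, outside the margin.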